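`[H]/[O+]=[C-:3]/[CH:2](O)/[C:8](N)=C\C`

In step 1 C3-C8 forms and C8-C2 breaks. To see what that leaves behind, I read the starting molecule, `[H]/[O+]=[C-]/C(O)/C(N)=C\C`, carbon by carbon; with labels it is `[H]/[O+]=[C-:3]/[CH:2](O)/[C:8](N)=[CH:9]\C`. C3 is the terminal carbon of the backbone. It is drawn with a negative formal charge and a double bond to an oxygen that bears a hydrogen and the positive formal charge, and its one carbon neighbour is C2. C2 is a saturated carbon with one hydrogen and a hydroxyl group. Beyond C2 stands C8, which bears the amino group and is double-bonded to C9; C9 has one hydrogen and the methyl group. In the reactant this alkenyl arm is held by C8-C2, the bond that breaks; in the product it is held by C3-C8, the new bond. In plain terms the arm changes its seat from one carbon to the neighbouring one.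

The product of the first step is `C/C=C(N)\C(O)=C\O`, with labels `C/[CH:9]=[C:8](N)\[C:3](O)=[CH:2]\O`. The formal charges are gone from the drawing: the oxygen on C3 is a plain hydroxyl group. C3-C2 rises to a double bond, and C2 keeps its hydrogen and its hydroxyl group. C8 bears the amino group and is double-bonded to C9 on both sides of this step. What is left is a diene: two carbon-carbon double bonds, linked by C3-C8, the new bond, with two hydroxyl groups on one alkene and the amino and methyl groups on the other.

What does this shift cost? A barrier counts from the molecule before its step, optimised on its own; all energies are electronic energies, without zero-point or thermal corrections, at B3LYP-D3/TZVP in the gas phase. The energies are the RGD1 data set's own, at B3LYP-D3/TZVP; the set tied each saddle point to its reaction by a trained classifier and reports no path followed from any of them at a DFT level; bond orders and charges are ours, at B3LYP-D3(BJ)/def2-SVP on its geometries. The calculation finds a barrier of 17.4 kcal/mol for step 1. With it comes a reaction energy of -42.3 kcal/mol for step 1. For the way back there is a reverse barrier of 59.7 kcal/mol for step 1.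

At the saddle point C3, C8 and C2 form a ring of three atoms. How far has each of the two bonds to C8 changed in that picture? A word on the measures: bond orders are Wiberg bond orders in the IAO basis and charges are IAO charges, at B3LYP-D3(BJ)/def2-SVP on the data set's geometries. The optimised structure has C3-C8 at 1.81 Å and C8-C2 at 1.78 Å at the saddle point of step 1. It shows a C3-C8 bond order of 0.53 and a C8-C2 bond order of 0.56. The third side of the ring, between C3 and C2, has a C3-C2 bond order of 1.24.

Now the diene itself becomes the reactant. An atom keeps its label through the whole chain. Among like atoms of a molecule, which one carries a label on is our convention, no finding. In step 2 C2-C9 forms. C2 and C9 are the two outer carbons of the diene unit, which reads C2, C3, C8, C9 along the chain. A bond between them closes a ring. The product is `CC1C(N)=C(O)C1O`, with labels `C[CH:9]1[C:8](N)=[C:3](O)[CH:2]1O`. It is a four-membered carbon ring with one double bond in it, a cyclobutene. The double bonds are redrawn to suit: C3-C2 drops to a single bond, C3-C8 rises to a double bond, and C8-C9 drops to a single bond. C2 and C9 are saturated ring carbons in the product, C2 with a hydrogen and a hydroxyl group, C9 with a hydrogen and the methyl group. The ring double bond has the hydroxyl group of C3 on one carbon and the amino group of C8 on the other.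

How high is the barrier to this closure? The computed answer is a barrier of 32.1 kcal/mol for step 2. The step has a reaction energy of 9.0 kcal/mol for step 2. For the back reaction, the ring opening, there is a reverse barrier of 23.0 kcal/mol for step 2.

At this saddle point the reacting carbons form a ring of four atoms. How close are C2 and C9 there, and what has become of the three bonds between them? The geometry has a C2-C9 distance of 2.19 Å at the saddle point of step 2, with a C2-C9 bond order of 0.49. Around the rest of the ring stand a C3-C2 bond order of 1.25, a C3-C8 bond order of 1.44 and a C8-C9 bond order of 1.25.

From the first structure to the last, by the labels: C3-C8 and C2-C9 are there at the end and were not at the start; C8-C2 was there at the start and is not at the end.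

With the last structure reached, the profile can be read as a whole. Each step is an entry of its own in the data set; we have joined them: one entry's product is the next entry's reactant, and its energies in the two entries agree within 0.05 kcal/mol. Whether a molecule would take this road, the numbers do not say. What other reactions are open to the diene, and with what barriers? How is the height of the second saddle point put together? The product of step 1 lies 42.3 kcal/mol below the starting molecule; step 2's barrier is 32.1 kcal/mol; so its saddle point lies 10.2 kcal/mol below the starting molecule. Where is the top of the profile? The highest point of this chain is the saddle point of step 1, 17.4 kcal/mol above the starting molecule. And where does the road come out? This chain ends 33.3 kcal/mol below the starting molecule. Which step asks for the largest climb? Step 2 has the largest barrier, 32.1 kcal/mol, which is also the largest rise to any later saddle point: judged by electronic energy, it is the slowest step of this chain. The slowest step of this chain is not its highest point: step 2 has the largest barrier, and the highest point is the saddle point of step 1.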